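How high is the barrier of the step `CN(C)C(=O)[C@@:1]1([Se@@:3](C)=[O:5])CCC[CH2:7]1>>CN(C)C(=O)[C:1]1=[CH:7]CCC1.C[Se:3][OH:5]`, and what does its transition state look like?

The forecaster thought of a single closed loop of electrons: O5 would take H7 from C7 while C1-Se3 would break, and no charged intermediate would be needed. It reasoned that a closed intramolecular loop should need no costly climb. The drawing gives the next clues. C1 carries the selenium and the dimethylamide group and lies in a five-membered ring, and C7 is the ring methylene carbon beside it. The forecaster judged C1-Se3 to be a weak bond at such a substituted carbon, and it expected this to help the cleavage. It argued that the dimethylamide group should stabilise partial radical or carbanionic character at C1. The new double bond would also be conjugated with that group, and this should bring the barrier down further. The forecaster assumed that H7 could reach the oxygen at small torsional cost, since a ring hydrogen should eclipse a substituent easily.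

For the geometry, the forecaster expected H7-C7 to stretch sooner, with H7-O5 partly formed at the saddle point. It expected the heavy polarisable C1-Se3 bond to lengthen late. The forecaster concluded that the hydrogen transfer would be partway done at the transition state and the alkene only partly developed. It concluded that the transition state would be central.

As drawn, from left to right, this step is a selenoxide syn elimination.

Unless something else is named, an energy here is an electronic energy at ωB97M-V/def2-TZVP on geometries from B3LYP-D3(BJ)/def2-SVP in the gas phase and a barrier is counted from the minimum at the reactant end of the path. The calculation gives a barrier of 23.2 kcal/mol at ωB97M-V/def2-TZVP//B3LYP-D3(BJ)/def2-SVP in the gas phase, in electronic energy, above the minimum at the reactant end of the path. The blind forecast of 18.0 kcal/mol for the barrier in electronic energy above the minimum at the reactant end of the path at ωB97M-V/def2-TZVP//B3LYP-D3(BJ)/def2-SVP in the gas phase turned out 5.2 kcal/mol too low. The balance of the step is a -16.2 kcal/mol reaction energy at ωB97M-V/def2-TZVP//B3LYP-D3(BJ)/def2-SVP in the gas phase, in electronic energy, between the minima at the two ends of the path. The path has a single stage.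

The bonds at the saddle point come now, beginning on the hydrogen side. The optimised structure starts with H7-C7 measuring 1.10 Å at the reactant end of the path and reaches H7-C7 measuring 1.32 Å at the transition state. The forecast of 1.35 Å for H7-C7 turned out 0.03 Å too long, which counts as a hit. On the selenium side, the path starts with C1-Se3 measuring 2.07 Å at the reactant end of the path and reaches C1-Se3 measuring 2.50 Å at the transition state. The forecast of 2.25 Å for C1-Se3 turned out 0.25 Å too short. The oxygen end of the transfer has H7-O5 measuring 1.28 Å and then H7-O5 measuring 0.99 Å at the product end of the path. The computed saddle point also has an angle H7-C7-C1-Se3 of -9° at the transition state.

How far have the bonds come? Bond orders are Wiberg bond orders in the IAO basis and charges are IAO charges, at B3LYP-D3(BJ)/def2-SVP. The bond order of H7-C7 at the transition state, 0.49, and that of C1-Se3, 0.44, are about the same. C7-C1 gains double-bond character on the way to the alkene, and Se3-O5, as drawn, drops from a double bond to a single bond. The transition state has H7-O5 with a bond order of 0.41 at the transition state and C7-C1 with a bond order of 1.28.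

The charges on the two atoms of the selenium-oxygen unit belong here too. Selenium carries a charge of 1.10 e on Se3 at the reactant end of the path and a charge of 0.76 e on Se3 at the transition state. Oxygen carries a charge of -0.86 e on O5 at the reactant end of the path and a charge of -0.71 e on O5 at the transition state.

Measured against the two ends of the path, H7-O5 has covered 51% of the way to its product bond order; H7-C7 has covered 47% of the way to its product bond order; C1-Se3 has covered 43% of the way to its product bond order. At the transition state, H7-O5 and H7-C7 are about equally far along. On average the three forming and breaking bonds stand at 47% of their change in bond order at the transition state, with a synchronicity of 0.95 at the transition state. The blind forecast that the transition state would be central holds: this is a central transition state.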